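Start at the reactant end of the path, before any bond has started to change. The step as drawn: `CC(C)[C:9](=[O:5])/[CH:6]=[C:1](/C(F)(F)F)[O:4][SiH3:7]>>CC(C)/[C:9]([O:5][SiH3:7])=[CH:6]/[C:1](C(F)(F)F)=[O:4]`. As drawn, from left to right, this step is a 1,5-shift of a silyl group between the two oxygens of a silyl enol ether of a 1,3-dicarbonyl compound.

Go through the reactant atom by atom and keep the labels straight. Si7 carries three hydrogens and one oxygen, O4, and that is the whole silyl group. O4 is bonded to C1. C1 also carries the trifluoromethyl group and is double-bonded to C6. C6 carries one hydrogen and has a single bond on to C9. C9 is a carbonyl carbon: it is double-bonded to O5 and carries the isopropyl group, a carbon with one hydrogen and two methyl groups.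

Reading along the backbone gives the chain O4, C1, C6, C9, O5, with an oxygen at each end. The reactant has its silyl group at the end next to the trifluoromethyl group and its carbonyl at the end next to the isopropyl group.

Now the product. Si7 is bonded to O5, and O4 is a carbonyl oxygen on C1. It has the same chain and the same two substituents on the same carbons, with the silyl group and the carbonyl swapped between the ends. The two sides of the arrow are different molecules, and the drawing alone tells them apart: in the product the silyl group stands on the oxygen of the carbon with the isopropyl group.

Which bonds have to change? At silicon, O5-Si7 forms and O4-Si7 breaks. The silyl group travels from O4 to O5 with its three hydrogens. In the same step the chain rewrites its double bonds. C9-C6 rises to a double bond, and C1-O4 rises to a double bond. O5-C9 drops to a single bond, and C6-C1 drops to a single bond. As drawn, the trifluoromethyl group stays on C1, the isopropyl group stays on C9, and the hydrogen stays on C6.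

Counted from the minimum at the reactant end of the path, the energies are electronic, at B3LYP-D3(BJ)/def2-SVP in the gas phase; how far a bond has come is measured by the share made of its change in Wiberg bond order from end to end of the path. 6.0 kcal/mol up to the saddle point, +0.1 kcal/mol from end to end of the path. The saddle point in numbers: O5-Si7 1.92 Å (bond order 0.46) and O4-Si7 1.91 Å (bond order 0.46). At the saddle point the two forming and breaking bonds have come 50% of their way on the mean; its class, 49 steps computed alike, has a median of 50%, with eight of ten from 49% to 50%: this step lies at the upper edge of that span, within a point of its end. These steps split at their median reaction energy, +0.7 kcal/mol: the less uphill half has its saddle points at a median of 50%, the other half at 50%: within a point of each other: in this class the two halves do not part; this step is of the less uphill half. Three classes computed alike, in the order of their median reaction energies, each with that median and with the median of how far the bonds have come at its saddle points: a 1,3-dipolar cycloaddition of a nitrile oxide to a thiocarbonyl group, 72 steps: -35.0 kcal/mol, 23%; a transfer of two hydrogens from formic acid to an imine, drawn as one step, 109 steps: -19.2 kcal/mol, 49%; this step's class, 49 steps: +0.7 kcal/mol, 50%. A next step of this step's class has one point to allow for around the class's median: eight of ten or more of its steps keep within that. At the more reliable ωB97M-V/def2-TZVP the median reaction energy for the 1,3-dipolar cycloaddition of a nitrile oxide to a thiocarbonyl group would be about -45 kcal/mol in place of -35.0 kcal/mol.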